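Start with what is drawn. The ketene `C[C:6](C)=[C:9]=O` carries two methyl groups on C6, and C9 is the carbon that bears the oxygen. The three-membered ring alkene `C[C:5]1=[CH:3]C1` has a methyl group on C5 and a hydrogen on C3. In the product `C[C:6]1(C)[C:9](=O)[C@@H:3]2C[C@:5]12C` the new bonds C6-C5 and C9-C3 close a four-membered ketone ring joined to the three-membered ring that stays. C6-C9 drops to a single bond, and C3-C5 drops to a single bond.

The forecaster reasoned that the ketene's central carbon would reach for the alkene carbon without the methyl group, so that positive charge could build on the methyl-bearing neighbour. It reasoned that the ring alkene should be unusually reactive, and that this should keep the climb below that of an ordinary alkene. The forecaster thought that the three methyl groups meeting at the other new bond would add something to the climb. For the reaction energy, the forecaster argued that two new single bonds would replace two pi bonds. It expected the relief in the small ring to outweigh what the fused skeleton would cost.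

Now to the numbers, and first the convention: energies are given in electronic energy at ωB97M-V/def2-TZVP//B3LYP-D3(BJ)/def2-SVP in the gas phase, unless something else is named, and a barrier is counted from the separated molecules. For this saddle point the calculation finds a 17.1 kcal/mol barrier in electronic energy above the separated molecules at ωB97M-V/def2-TZVP//B3LYP-D3(BJ)/def2-SVP in the gas phase. On the height of the climb: the blind forecast of 13.0 kcal/mol for the barrier in electronic energy above the separated molecules at ωB97M-V/def2-TZVP//B3LYP-D3(BJ)/def2-SVP in the gas phase was 4.1 kcal/mol too low. Across the whole step there is a reaction energy of -55.3 kcal/mol in electronic energy between the separate, relaxed molecules of the two sides at ωB97M-V/def2-TZVP//B3LYP-D3(BJ)/def2-SVP in the gas phase. The blind forecast of -46.0 kcal/mol for the reaction energy in electronic energy between the separate, relaxed molecules of the two sides at ωB97M-V/def2-TZVP//B3LYP-D3(BJ)/def2-SVP in the gas phase was 9.3 kcal/mol too high.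

That same saddle point can be quoted in other kinds of energy. Zero-point energy is the vibrational energy that a molecule keeps even in its lowest vibrational state. With it included one gets a 17.8 kcal/mol barrier in electronic energy with zero-point energy above the separated molecules at ωB97M-V/def2-TZVP//B3LYP-D3(BJ)/def2-SVP in the gas phase. The next kind to quote is a 17.1 kcal/mol barrier in enthalpy above the separated molecules at ωB97M-V/def2-TZVP//B3LYP-D3(BJ)/def2-SVP in the gas phase. Free energy is another matter: going from electronic energy to free energy (harmonic, 1 atm) at B3LYP-D3(BJ)/def2-SVP in the gas phase raises the barrier, counted from the separated molecules, by 12.8 kcal/mol. The result is a 30.0 kcal/mol barrier in free energy (harmonic, 1 atm) above the separated molecules at ωB97M-V/def2-TZVP//B3LYP-D3(BJ)/def2-SVP in the gas phase. Treating the low modes differently leads to a 30.3 kcal/mol barrier in free energy (low modes after Grimme, 1 atm) above the separated molecules at ωB97M-V/def2-TZVP//B3LYP-D3(BJ)/def2-SVP in the gas phase. Changing the standard state as well leaves a 28.4 kcal/mol barrier in free energy (low modes after Grimme, 1 M) above the separated molecules at ωB97M-V/def2-TZVP//B3LYP-D3(BJ)/def2-SVP in the gas phase.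

Last comes the level of theory, on unchanged geometries: with the saddle point and the minima on both sides kept as optimised at B3LYP-D3(BJ)/def2-SVP, the barrier in electronic energy above the separated molecules in the gas phase comes to 11.8 kcal/mol at B3LYP-D3(BJ)/def2-SVP, 11.2 kcal/mol at PBE0-D3(BJ)/def2-TZVP, 17.2 kcal/mol at ωB97X-D/def2-TZVP and 17.1 kcal/mol at ωB97M-V/def2-TZVP. Against the geometry's own level, set against B3LYP-D3(BJ)/def2-SVP, PBE0-D3(BJ)/def2-TZVP//B3LYP-D3(BJ)/def2-SVP moves the barrier, counted from the separated molecules, by 0.7 kcal/mol, which counts as about the same, both in electronic energy in the gas phase. For the other functional compared this way, set against B3LYP-D3(BJ)/def2-SVP, ωB97X-D/def2-TZVP//B3LYP-D3(BJ)/def2-SVP raises the barrier, counted from the separated molecules, by 5.4 kcal/mol, both in electronic energy in the gas phase.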